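The forecaster's first thought on seeing `Cc1cccc[n:2]1.CCC[CH2:6][Cl:3]>>CCC[CH2:6][n+:2]1ccccc1C.[Cl-:3]` was that the lone pair of the ring nitrogen N2 should enter C6 from the side opposite the chlorine. The step drawn here, read from left to right, is a Menshutkin-type alkylation of an azine at nitrogen by an alkyl halide. Partner A is `Cc1cccc[n:2]1`, which bears N2, and partner B is `CCC[CH2:6][Cl:3]`, which bears Cl3 and C6.

Read off the drawing, the methyl group of partner A sits on the ring carbon next to N2. In partner B, C6 is the end carbon of an unbranched butyl chain, and it carries Cl3. Both partners are neutral as drawn. On the right-hand side the ring nitrogen bears a positive charge and chloride bears a negative one. The bond N2-C6 forms and the bond C6-Cl3 breaks in the same step. The methyl group, the rest of the ring and the remainder of the chain stay as they are on both sides.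

The forecaster argued that the methyl group next to N2 would act in two opposed ways. It reasoned that the group would make the nitrogen somewhat richer in electrons, which should help the attack. The same group should also stand in the way of the incoming butyl chain and raise the barrier slightly. The forecaster judged that C6 should be easy to reach as a primary carbon on an unbranched chain. Chloride was thought to be a moderate leaving group. The forecaster reasoned that a polar solvent would ease the step because two neutral partners become an ion pair. It thought that the bonds would still need considerable reorganisation. The forecaster concluded that these points would give one figure for the barrier. The forecaster expected charge separation to develop late. It thought that C6-Cl3 would be stretched beyond its normal length. It thought that N2-C6 would still be long at that point. The forecaster concluded that the transition state would be late.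

Now the calculation, one item at a time. The place to start is the orbitals of the two partners, before any bond has moved. The calculation has a gap of 7.3 eV from the HOMO of partner A to the LUMO of partner B at B3LYP-D3(BJ)/ma-def2-SVP (with p functions on hydrogen), beside a gap of 7.1 eV from the HOMO of partner B to the LUMO of partner A at B3LYP-D3(BJ)/ma-def2-SVP (with p functions on hydrogen).

Then the search goes to the top of the climb. The saddle point carries a single imaginary frequency of 412i cm-1, and the path runs in one stage. The three reacting atoms there make an angle N2-C6-Cl3 of 162° at the transition state.

Next come the distances that a chemist would sketch on a drawing of that point. The starting structure has a C6-Cl3 distance of 1.84 Å at the reactant end of the path. The saddle point has a C6-Cl3 distance of 2.35 Å at the transition state. The forecast of 2.40 Å for C6-Cl3 was 0.05 Å too long, which counts as a hit. The incoming nitrogen stands at an N2-C6 distance of 2.26 Å. The forecast of 2.10 Å for N2-C6 was 0.16 Å too short. The other end of the path shows an N2-C6 distance of 1.49 Å at the product end of the path. Of the stretching of the two forming and breaking bonds in the imaginary mode, N2-C6 makes up 47%, and of the stretching of the two forming and breaking bonds in the imaginary mode, C6-Cl3 makes up 53%.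

The electrons are the next thing to look at. Here by bond order is meant the Wiberg bond order in the IAO basis, by charge the IAO charge, at B3LYP-D3(BJ)/ma-def2-SVP (with p functions on hydrogen). The calculation places -0.34 e on N2 at the reactant end of the path and -0.22 e on N2 at the transition state. The carbon under attack carries -0.19 e on C6 at the reactant end of the path and -0.04 e on C6 at the transition state. The leaving atom has -0.20 e on Cl3 at the reactant end of the path and -0.64 e on Cl3 at the transition state.

The bonds themselves come now. The saddle point has a bond order of 0.28 for N2-C6 and a bond order of 0.47 for C6-Cl3. N2-C6 has made 29% of its change in bond order, and C6-Cl3 has made 50% of its change in bond order. On average the two forming and breaking bonds stand at 40% of their change in bond order. The blind forecast that the transition state would be late does not hold: the saddle point is early.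

That leaves the energies, and a convention has to come with them. Barriers are counted from the complex of the two partners; unless something else is named they are given in free energy (harmonic, 1 atm), in a conductor-like polarizable continuum model of acetonitrile, at ωB97M-V/def2-TZVP//B3LYP-D3(BJ)/ma-def2-SVP (with p functions on hydrogen); the geometries were optimised in that medium too. The step as a whole comes out at a -11.1 kcal/mol reaction energy in free energy (harmonic, 1 atm) between the minima at the two ends of the path at ωB97M-V/def2-TZVP//B3LYP-D3(BJ)/ma-def2-SVP (with p functions on hydrogen) in a conductor-like polarizable continuum model of acetonitrile.

Next the surroundings, with three continuum settings set against the bare molecules. Going from the gas phase to a conductor-like polarizable continuum model of dichloromethane at B3LYP-D3(BJ)/ma-def2-SVP (with p functions on hydrogen), both on the geometries optimised in a conductor-like polarizable continuum model of acetonitrile, in electronic energy, lowers the barrier, counted from the complex of the two partners, by 7.7 kcal/mol. Going from the gas phase to a conductor-like polarizable continuum model of acetonitrile at B3LYP-D3(BJ)/ma-def2-SVP (with p functions on hydrogen), both on the geometries optimised in a conductor-like polarizable continuum model of acetonitrile, in electronic energy, lowers the barrier, counted from the complex of the two partners, by 8.7 kcal/mol. Going from the gas phase to a conductor-like polarizable continuum model of water at B3LYP-D3(BJ)/ma-def2-SVP (with p functions on hydrogen), both on the geometries optimised in a conductor-like polarizable continuum model of acetonitrile, in electronic energy, lowers the barrier, counted from the complex of the two partners, by 8.9 kcal/mol.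

Last comes the height of the climb itself, taken with several methods. Keeping the structures of the saddle point and of the minima on both sides as B3LYP-D3(BJ)/ma-def2-SVP (with p functions on hydrogen) gave them, the barrier in free energy (harmonic, 1 atm) above the complex of the two partners in a conductor-like polarizable continuum model of acetonitrile is 17.7 kcal/mol at B3LYP-D3(BJ)/ma-def2-SVP (with p functions on hydrogen), 19.7 kcal/mol at B3LYP-D3(BJ)/def2-TZVP, 23.0 kcal/mol at PBE0-D3(BJ)/def2-TZVP, 24.8 kcal/mol at ωB97X-D/def2-TZVP and 24.2 kcal/mol at ωB97M-V/def2-TZVP. The blind forecast of 25.0 kcal/mol for the barrier in free energy (harmonic, 1 atm) above the complex of the two partners at ωB97M-V/def2-TZVP//B3LYP-D3(BJ)/ma-def2-SVP (with p functions on hydrogen) in a conductor-like polarizable continuum model of acetonitrile was 0.8 kcal/mol too high, which counts as a hit.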